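Question: for the addition of methane `[CH4:3]` across the dienediol `[CH2:7]=[CH:6][CH:2]=[C:1](O)O` to give `C/C=C\C(C)(O)O`, how high is the barrier, and how does its value depend on the level at which the energy is evaluated?

At the saddle point the reacting atoms form a ring of six: C1, C2, C6, C7, H3 and C3. The labelled reaction is `O[C:1](O)=[CH:2][CH:6]=[CH2:7].[CH4:3]>>O[C:1](O)(/[CH:2]=[CH:6]\[CH3:7])[CH3:3]`. Reading round that ring, methane gives up H3, so that C3-H3 breaks. The hydrogen goes to the terminal methylene carbon, where C7-H3 forms, and the remaining methyl carbon goes to the carbon that bears the two hydroxyl groups, where C1-C3 forms. Within the carbon chain, C1-C2 drops to a single bond, C2-C6 rises to a double bond, and C7-C6 drops to a single bond. Two bonds form and one breaks, all in the same step, and the product carries its double bond in the middle of the chain.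

The saddle point and the minima on both sides were optimised at B3LYP-D3(BJ)/def2-SVP in the gas phase; each further level is a single point on those geometries. A convention is needed here: unless something else is named, an energy here is an electronic energy at B3LYP-D3(BJ)/def2-SVP in the gas phase, and a barrier is counted from the separated molecules.

What does it cost to bring methane into this ring? The optimisation's own level yields a barrier of 58.8 kcal/mol in electronic energy above the separated molecules at B3LYP-D3(BJ)/def2-SVP in the gas phase.

What remains of this value when the energy is evaluated elsewhere? Taking the same basis set to begin with, in electronic energy in the gas phase, the change from B3LYP-D3(BJ)/def2-SVP to B3LYP/def2-SVP//B3LYP-D3(BJ)/def2-SVP raises the barrier, counted from the separated molecules, by 5.2 kcal/mol. Next comes the triple-zeta basis set, with two levels. For one of them, in electronic energy in the gas phase, the change from B3LYP-D3(BJ)/def2-SVP to M06-2X/def2-TZVP//B3LYP-D3(BJ)/def2-SVP raises the barrier, counted from the separated molecules, by 5.6 kcal/mol. For the other, in electronic energy in the gas phase, the change from B3LYP-D3(BJ)/def2-SVP to ωB97M-V/def2-TZVP//B3LYP-D3(BJ)/def2-SVP raises the barrier, counted from the separated molecules, by 5.9 kcal/mol. Set side by side, on the geometries optimised at B3LYP-D3(BJ)/def2-SVP, the saddle point's and those of the minima on both sides, the barrier in electronic energy above the separated molecules in the gas phase comes to 58.8 kcal/mol at B3LYP-D3(BJ)/def2-SVP, 63.9 kcal/mol at B3LYP/def2-SVP, 64.3 kcal/mol at M06-2X/def2-TZVP and 64.6 kcal/mol at ωB97M-V/def2-TZVP.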